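`C[C:1]1=[CH:8][C@@H:2](c2ccncc2)[O:7]1>>C[C:1](/[CH:8]=[CH:2]/c1ccncc1)=[O:7]`

`C[C:1]1=[CH:8][C@@H:2](OC(F)(F)F)[O:7]1>>C[C:1](/[CH:8]=[CH:2]/OC(F)(F)F)=[O:7]`

Taken from left to right as drawn, the one reaction is a four-electron ring opening of a 2H-oxete and so is the other.

The single change between the two structures is the group on C2: a 4-pyridyl group in the 4-pyridyl member, a trifluoromethoxy group in the trifluoromethoxy member. On the left-hand side of each reaction stands a four-membered ring of C1, C8, C2 and O7, with a double bond between C1 and C8 and with O7 joined to both C1 and C2. On the right-hand side the ring is gone: an open chain carries a carbonyl group at C1 and a double bond between C8 and C2, drawn trans. In both members O7-C2 breaks, and no new bond joins atoms that were apart. O7-C1 rises to a double bond, C8-C2 rises to a double bond, and C1-C8 drops to a single bond. The changed group stands on C2 on each side, so it is on an atom whose bonds change. On the left-hand side C2 is a ring carbon and a stereocentre, bonded to O7; on the right-hand side it is one end of the new double bond, with O7 three bonds away. The 4-pyridyl member joins C2 through a carbon of the pyridine ring, the trifluoromethoxy member through an oxygen atom outside the four-membered ring.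

Neither the kind of energy nor the level changes: each number is an electronic reaction energy at B3LYP-D3(BJ)/def2-SVP; in the solvent model no structure is relaxed again: reactants and products stand as optimised in the gas phase; a reaction energy is, for both members, the difference between the reactant and the product, each at its lowest located minimum, left-hand side subtracted from right-hand side; two reaction energies within 1.0 kcal/mol of each other are too close to call; otherwise the more negative one is named as the lower.

In the gas phase the reaction energy of the 4-pyridyl member is -30.8 kcal/mol and that of the trifluoromethoxy member -26.1 kcal/mol; the two differ by 4.7 kcal/mol, with the 4-pyridyl member the lower.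

The reaction energies in a conductor-like polarizable continuum model of acetonitrile are -32.6 kcal/mol (the 4-pyridyl member) and -27.0 kcal/mol (the trifluoromethoxy member): the 4-pyridyl member is lower in reaction energy by 5.6 kcal/mol.

Run the trifluoromethoxy member's reaction forwards and the 4-pyridyl member's backwards, on paper: the energy of that exchange is the trifluoromethoxy member's reaction energy less the 4-pyridyl member's.

Between the gas phase and the conductor-like model of acetonitrile the shifts in reaction energy are -1.8 kcal/mol for the 4-pyridyl member, -0.9 kcal/mol for the trifluoromethoxy member; with its sign, the difference is +4.7 kcal/mol before and +5.6 kcal/mol after the change, 0.9 kcal/mol apart.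

Within the class (368 counted pairs from 264 reactions), one reaction energy shifts by 1.0 kcal/mol and a pair's difference by 0.6 kcal/mol (median sizes); in eight pairs out of ten the difference changes by 1.1 kcal/mol at most; 303 pairs can be ranked in the gas phase, and in the conductor-like model of acetonitrile the ranking is unchanged in 289, reversed in none and lost, as too close, in 14; this pair is part of that count.

For a pair of the class that was not counted, take the difference as it stands in the gas phase and use that value in the conductor-like model of acetonitrile: eight pairs out of ten stay within 1.1 kcal/mol; the ranking is kept in 289 of 303 ranked pairs; single reaction energies are shifted more, but less than twice as much: 1.0 kcal/mol against 0.6 kcal/mol in the median; the counts compare one setting with the other and give no verdict on the continuum model.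

For this pair the rule is off by 0.9 kcal/mol, a miss within the 1.1 kcal/mol that covers eight pairs in ten; the 4-pyridyl member stays the lower member, in the gas phase and in the conductor-like model of acetonitrile.

How often such an estimate holds was counted on some computed cases of the class; for further cases it may hold less often.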